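How high is the climb when these two molecules react, `C=C/C=C/[c:7]1o[cH:9][cH:1][cH:3]1.CCC[CH:2]=[O:4]>>C=C/C=C/[C@:7]12O[C@H:9]([CH:1]=[CH:3]1)[C@@H:2](CCC)[O:4]2`, and what does the top of that climb look like?

Seeing only the structures, the forecaster reasoned that the ring would serve as the diene and the carbonyl group as the two-atom partner. As drawn, from left to right, this step is a hetero-Diels-Alder reaction of a diene with a heterodienophile. Partner A is `C=C/C=C/[c:7]1[cH:3][cH:1][cH:9]o1`, which bears C1, C3, C7 and C9, and partner B is `CCC[CH:2]=[O:4]`, which bears C2 and O4.

Let us read the drawing slowly before going on. Partner A has a ring of five atoms, one oxygen and four carbons. C7 on that ring carries the dienyl chain, and C9, on the other side of the ring oxygen, carries a hydrogen. In partner B, C2 is double bonded to O4 and carries the propyl chain. Two bonds form, C9-C2 and C7-O4, so a bridge of two atoms comes to span the old ring. Inside that ring, C1-C3 rises to a double bond, while C9-C1 and C3-C7 drop to single bonds. C2-O4 drops to a single bond as well, and C7 ends up bonded to two oxygens.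

Now back to the forecaster, who had to judge all this from the drawing alone. The forecaster reasoned that two things should weigh on the barrier: the ring would have to give up its stabilization, and the aldehyde carbonyl would be a poor partner with no electron-withdrawing group. From these two costs it guessed a figure for the climb. The forecaster expected the nucleophilic end C9 to attack the electrophilic carbon C2, and it expected O4 to close onto C7 with a lag. It guessed a distance for each forming bond, with C7-O4 the longer of the two. The forecaster judged that the enthalpy change of the whole step should sit close to neutral, and it concluded that the transition state would be central.

Let us take the calculation one question at a time, beginning with the geometry. The optimised saddle point has C9-C2 at 1.76 Å at the transition state. The forecast of 2.08 Å for C9-C2 turned out 0.32 Å too long. Its partner bond comes next, and the same structure has C7-O4 at 2.05 Å. The forecast of 2.40 Å for C7-O4 turned out 0.35 Å too long. For comparison, the finished bonds stand at C9-C2 at 1.57 Å at the product end of the path and C7-O4 at 1.46 Å.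

A word on terms is needed here: by bond order is meant the Wiberg bond order in the IAO basis, by charge the IAO charge, at B3LYP-D3(BJ)/def2-SVP. How far have the two new bonds come at the top? The structure there has a bond order of 0.68 for C9-C2 at the transition state and a bond order of 0.33 for C7-O4. Put as progress, C9-C2 has made 73% of its change in bond order, and C7-O4 has made 38% of its change in bond order. The two forming bonds have made 55% of their change in bond order on average. The blind forecast that the transition state would be central holds: this is a central transition state. As for the path itself, the path has a single stage, and along the path C7-O4 lags behind C9-C2.

What about the bonds that were there from the start? Around the ring we find a bond order of 1.67 for C1-C3 at the transition state, a bond order of 1.14 for C9-C1 and a bond order of 1.17 for C3-C7. The carbonyl bond shows a bond order of 1.27 for C2-O4.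

Charges are best read in pairs, each atom beside itself in the reactant. The carbonyl carbon C2 has 0.28 e on C2 at the reactant end of the path and 0.13 e on C2 at the transition state. O4 has -0.39 e on O4 at the reactant end of the path and -0.53 e on O4 at the transition state. C7 has 0.16 e on C7 at the reactant end of the path and 0.31 e on C7 at the transition state.

That leaves the energies, which answer the first part of your question. Energies are given in enthalpy at ωB97M-V/def2-TZVP//B3LYP-D3(BJ)/def2-SVP in the gas phase and a barrier is counted from the separated molecules, unless something else is named. It helps to split the climb into the price of bending each partner and the return once the bent partners meet. The electronic distortion energy of partner B at B3LYP-D3(BJ)/def2-SVP in the gas phase, 25.8 kcal/mol, is smaller than that of partner A, 32.2 kcal/mol. The 32.2 kcal/mol of electronic energy to distort partner A, the 25.8 kcal/mol of electronic energy to distort partner B and the electronic interaction energy of -32.1 kcal/mol between them add up to the barrier of 25.9 kcal/mol in electronic energy above the separated molecules at B3LYP-D3(BJ)/def2-SVP in the gas phase. For the step as a whole, the calculation gives a reaction energy of 7.5 kcal/mol at ωB97M-V/def2-TZVP//B3LYP-D3(BJ)/def2-SVP in the gas phase, in enthalpy, between the separate, relaxed molecules of the two sides. At this level, the step lies further uphill than the forecaster's guess of close to neutral. The climb you asked about comes to a barrier of 27.4 kcal/mol at ωB97M-V/def2-TZVP//B3LYP-D3(BJ)/def2-SVP in the gas phase, in enthalpy, above the separated molecules. The blind forecast of 30.0 kcal/mol for the barrier in enthalpy above the separated molecules at ωB97M-V/def2-TZVP//B3LYP-D3(BJ)/def2-SVP in the gas phase turned out 2.6 kcal/mol too high.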